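`CO/[CH:8]=[CH:9]/[CH:1]=[CH2:7].C1CC1[CH:3]=[S:5]`

One change separates these two reactions: the group on C3 of the sulfur partner is cyclopropyl in one member and methoxymethyl in the other. The diene `CO/[CH:8]=[CH:9]/[CH:1]=[CH2:7]` is the same in both, with its methoxy group on C8. Cyclopropyl member as drawn: `CO/[CH:8]=[CH:9]/[CH:1]=[CH2:7].C1CC1[CH:3]=[S:5]>>CO[C@H:8]1[CH:9]=[CH:1][CH2:7][C@H:3](C2CC2)[S:5]1`. Methoxymethyl member as drawn: `CO/[CH:8]=[CH:9]/[CH:1]=[CH2:7].COC[CH:3]=[S:5]>>COC[C@H:3]1[CH2:7][CH:1]=[CH:9][C@H:8](OC)[S:5]1`.

Reading the drawings: two bonds form, C7-C3 and C8-S5, and they close a six-membered ring containing sulfur. In the same step C3-S5 drops to a single bond, C9-C8 and C7-C1 each drop to a single bond, and C1-C9 rises to a double bond. The varied group sits directly on C3, an atom that gains a bond, and S5 is the neighbour of that carbon. In the cyclopropyl member a ring carbon is attached to C3; in the methoxymethyl member it is a methylene carbon carrying the methoxy oxygen.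

Open questions: how high is the barrier in each member? What does the group do to C7-C3, the bond at its own carbon, and what does it do to C8-S5 at the sulfur end?

Convention for the energies: what follows is electronic energy at ωB97M-V/def2-TZVP on geometries from B3LYP-D3(BJ)/def2-SVP in the gas phase, with each barrier counted from the separated molecules, wherever nothing else is named. Each member's transition state is the exo one; the endo paths are not compared here. In the calculation, from the methoxymethyl member to the cyclopropyl member the barrier in electronic energy above the separated molecules at ωB97M-V/def2-TZVP//B3LYP-D3(BJ)/def2-SVP in the gas phase goes up by 4.9 kcal/mol, from 6.8 kcal/mol to 11.7 kcal/mol.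

Now the two transition states, one bond at a time. Start at the changed carbon, with the new bond C7-C3. C7-C3 at the transition state of the cyclopropyl member, 2.19 Å, is shorter than that bond at the transition state of the methoxymethyl member, 2.24 Å. Then the new bond at the sulfur end, C8-S5. C8-S5 at the transition state of the methoxymethyl member, 2.75 Å, is longer than that bond at the transition state of the cyclopropyl member, 2.68 Å.

A definition for the next comparison: by bond order is meant the Wiberg bond order in the IAO basis, at B3LYP-D3(BJ)/def2-SVP. How far have the two forming bonds come in each member? The mean share of their change in bond order that the two forming bonds have made at the transition state of the cyclopropyl member, 31%, is larger than that at the transition state of the methoxymethyl member, 24%, and the transition state is early in both members. How evenly do they change? Computed, the synchronicity at the transition state of the methoxymethyl member, 0.70, is smaller than that at the transition state of the cyclopropyl member, 0.76.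

Where does each step end? The reaction energy in electronic energy between the separate, relaxed molecules of the two sides at ωB97M-V/def2-TZVP//B3LYP-D3(BJ)/def2-SVP in the gas phase for the cyclopropyl member, -38.0 kcal/mol, is higher than that for the methoxymethyl member, -42.6 kcal/mol.

For a second look at the two barriers, the barrier in electronic energy above the separated molecules at B3LYP-D3(BJ)/def2-SVP in the gas phase for the cyclopropyl member, 5.7 kcal/mol, is higher than that for the methoxymethyl member, 0.1 kcal/mol.

Which distance at the transition state goes with the lower barrier in this pair?

In this pair the lower barrier in electronic energy above the separated molecules at ωB97M-V/def2-TZVP//B3LYP-D3(BJ)/def2-SVP in the gas phase goes with the longer C8-S5 distance at the transition state.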